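I start with what the forecaster had. It could see the two structures, the bonds that change, the level and the medium. It could see no number of the calculation.

I write the step down first: `CS(=O)(=O)[N:7]=[N+:4]=[N-:6].CO[C:9]#[CH:3]>>CO[c:9]1[n:7](S(C)(=O)=O)[n:4][n:6][cH:3]1`. The step drawn here, read from left to right, is a 1,3-dipolar cycloaddition of an azide to an alkyne. Partner A is `CS(=O)(=O)[N:7]=[N+:4]=[N-:6]`, which bears N4, N6 and N7, and partner B is `[CH:3]#[C:9]OC`, which bears C3 and C9.

I read the drawing atom by atom. N7 carries the sulfonyl group. C9 carries the methoxy group. C3 carries a hydrogen. N7, N4 and N6 make up the azide chain. Two bonds form: N7-C9 and N6-C3. The product holds a ring of five atoms: C9, N7, N4, N6 and C3. I commit to that skeleton and move on.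

Now I follow the forecaster's reasoning. The forecaster reasoned that the methoxy group on C9 would push electron density toward C3. It thought that C3 would then be the nucleophilic end of the alkyne. It argued that the sulfonyl group on N7 would lower the empty orbital of the azide. N6 should then be the electrophilic site. The forecaster expected the largest overlap to join C3 to N6. It expected N6-C3 to be the shorter forming bond at the transition state. N7-C9 should stay well beyond that distance. The forecaster judged the two partners to be well paired. A barrier below that of an unactivated azide and alkyne pair should follow from that pairing. The forecaster concluded that the transition state would be central. One bond should be fairly advanced there, and the other should still be loose.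

I leave the forecast now and go to the saddle point. It has a single imaginary frequency of 322i cm-1. Of the stretching of the two forming bonds in the imaginary mode, N6-C3 makes up 83%. Along the path the bonds change in one stage.

I take the bond at the terminal nitrogen next. The optimised structure has N6-C3 at 2.01 Å at the transition state. The forecast of 2.05 Å for N6-C3 is 0.04 Å longer than the calculated value and counts as a hit.

Now I go to the other end of the azide. There I find N7-C9 at 2.55 Å. The forecast of 2.50 Å for N7-C9 is 0.05 Å shorter than the calculated value and counts as a hit.

I want the finished ring for scale. Its two new bonds stand at N6-C3 at 1.36 Å at the product end of the path and N7-C9 at 1.38 Å.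

I turn from distances to a second measure. By bond order is meant the Wiberg bond order in the IAO basis, by charge the IAO charge, at B3LYP-D3(BJ)/def2-SVP. The saddle point carries an N6-C3 bond order of 0.38 at the transition state and an N7-C9 bond order of 0.13. The bonds already present between the reacting atoms come with an N7-N4 bond order of 1.37, an N4-N6 bond order of 2.10 and a C9-C3 bond order of 2.37.

I convert the forming bonds into progress. N6-C3 stands at 29% of its change in bond order, and N7-C9 stands at 11% of its change in bond order. On average the two forming bonds stand at 20% of their change in bond order. On the place of the saddle point along the path, the blind forecast that the transition state would be central does not hold: the saddle point is early.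

Energies remain. Here the level is ωB97M-V/def2-TZVP//B3LYP-D3(BJ)/def2-SVP in the gas phase, energies are told in electronic energy and a barrier is measured from the complex of the two partners, save where something else is named. The whole step comes with a -63.4 kcal/mol reaction energy at ωB97M-V/def2-TZVP//B3LYP-D3(BJ)/def2-SVP in the gas phase, in electronic energy, between the minima at the two ends of the path.

Now the height of the climb. The calculation puts the step at a barrier of 19.7 kcal/mol at ωB97M-V/def2-TZVP//B3LYP-D3(BJ)/def2-SVP in the gas phase, in electronic energy, above the complex of the two partners. The blind forecast of 19.0 kcal/mol for the barrier in electronic energy above the complex of the two partners at ωB97M-V/def2-TZVP//B3LYP-D3(BJ)/def2-SVP in the gas phase lies 0.7 kcal/mol under the calculated value and counts as a hit.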